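What is the barrier of the step `CC(C)O[C:1]1=[CH:3][N:6](C)[C:8](=[O:4])[C:5]1=O>>CC(C)O[C:1](/[CH:3]=[N:6]/C)=[C:5]=O.[C-:8]#[O+:4]`, and how far does that number differ from one level of theory to another?

Two bonds have to break, N6-C8 and C8-C5, and the drawing shows no bond forming between atoms that were apart. Both of these bonds end on C8, so this atom leaves the ring with O4 still attached. The ring of the reactant has five atoms, C1, C3, N6, C8 and C5, and the loss of C8 opens it. C8-O4 is drawn double on the left and triple in carbon monoxide. In the open chain that remains, N6-C3 rises to a double bond, C1-C3 drops to a single bond, and C5-C1 rises to a double bond. C5 keeps its oxygen, C1 keeps the isopropoxy group, and N6 keeps its methyl group.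

The step drawn here, read from left to right, is a loss of carbon monoxide from a pyrrole-2,3-dione to an imidoylketene.

Three questions stand open. What does it cost to reach the saddle point between these structures? How far does the barrier differ from level to level? And what does the reaction energy come to at each level?

The saddle point and the minima on both sides were optimised at B3LYP-D3(BJ)/def2-SVP, and the two other levels in this answer are single points on those geometries. Here the level is B3LYP-D3(BJ)/def2-SVP in the gas phase, energies are told in electronic energy and a barrier is measured from the reactant at its lowest located minimum, save where something else is named.

The shifts come before the barriers themselves. For the first single-point level, set against B3LYP-D3(BJ)/def2-SVP, ωB97M-V/def2-TZVP//B3LYP-D3(BJ)/def2-SVP lowers the barrier, counted from the reactant at its lowest located minimum, by 2.6 kcal/mol; both barriers are in electronic energy in the gas phase. For the second, set against B3LYP-D3(BJ)/def2-SVP, ωB97X-D/def2-TZVP//B3LYP-D3(BJ)/def2-SVP moves the barrier, counted from the reactant at its lowest located minimum, by 0.5 kcal/mol: the two values count as about the same; both barriers are in electronic energy in the gas phase.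

The barriers themselves now stand in the same order of single-point levels, behind the value at the level of the geometry. With the saddle point and the minima on both sides kept as optimised at B3LYP-D3(BJ)/def2-SVP, the barrier in electronic energy above the reactant at its lowest located minimum in the gas phase comes to 48.1 kcal/mol at B3LYP-D3(BJ)/def2-SVP, 45.5 kcal/mol at ωB97M-V/def2-TZVP and 48.6 kcal/mol at ωB97X-D/def2-TZVP.

Now the right-hand side of the drawing, the open chain with carbon monoxide beside it. The step comes out with a 45.1 kcal/mol reaction energy at B3LYP-D3(BJ)/def2-SVP in the gas phase, in electronic energy, between the separate, relaxed molecules of the two sides. The first single-point level brings a 34.6 kcal/mol reaction energy at ωB97M-V/def2-TZVP//B3LYP-D3(BJ)/def2-SVP in the gas phase, in electronic energy, between the separate, relaxed molecules of the two sides. The second brings a 38.0 kcal/mol reaction energy at ωB97X-D/def2-TZVP//B3LYP-D3(BJ)/def2-SVP in the gas phase, in electronic energy, between the separate, relaxed molecules of the two sides.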